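The bond that has to break in `C[C@H:2]1[CH2:9][C:8](C(F)F)=[N:7]1>>C/[CH:2]=[N:7]\[C:8](C(F)F)=[CH2:9]` is C9-C2. C9-C8 rises to a double bond. N7-C2 rises to a double bond. C8-N7 drops to a single bond.

The drawn reactant is a four-membered ring, and the drawn product is an open chain. Its ring atoms in order are C2, C9, C8 and N7, with C8 and N7 joined by the double bond. The methyl group stands on C2, which is the one stereocentre of the reactant, and the difluoromethyl group stands on C8. C9 is the methylene carbon of the ring and becomes the methylene end of the product. N7 keeps both of its neighbours, C2 and C8, so the product chain runs C2, N7, C8, C9. In that chain N7 and C2 share one double bond, and C8 and C9 share the other. No hydrogen changes its atom in the drawing. The two fluorine atoms stay on their carbon.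

As drawn, from left to right, this step is a four-electron ring opening of a 1-azetine.

Three things stay open once the structures are read: how many stages the path has, how high it climbs, and where along it the transition state lies. How many stages are there? The path has a single stage.

The energies and bond orders that come next need their terms. For the energies, barriers are counted from the minimum at the reactant end of the path; unless something else is named they are given in electronic energy, in the gas phase, at B3LYP-D3(BJ)/def2-SVP. For the bonds, by bond order is meant the Wiberg bond order in the IAO basis.

The bond to look at is C9-C2, and at 5% of the stretch of the path in which the bonds change the electronic energy at B3LYP-D3(BJ)/def2-SVP in the gas phase is 16.7 kcal/mol above the minimum at the reactant end of the path, with C9-C2 at 1.78 Å (bond order 0.91).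

How high is the saddle point above the reactant end? The climb comes out as a barrier in electronic energy above the minimum at the reactant end of the path at B3LYP-D3(BJ)/def2-SVP in the gas phase that comes to 37.7 kcal/mol, and beside it stands a barrier in electronic energy above the minimum at the reactant end of the path at ωB97M-V/def2-TZVP//B3LYP-D3(BJ)/def2-SVP in the gas phase that comes to 41.4 kcal/mol.

Where on the stretch of changing bonds does the transition state lie? The transition state lies at 40% of the stretch of the path in which the bonds change, and judged by how far the bond changes have come, the transition state is central.

At what point of that stretch is C9-C2 half changed? C9-C2 is half changed at 43% of the stretch of the path in which the bonds change.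

How do C9 and C2 stand on the other side of the saddle point? At 72% of the stretch of the path in which the bonds change the electronic energy at B3LYP-D3(BJ)/def2-SVP in the gas phase is 21.9 kcal/mol above the minimum at the reactant end of the path, with C9-C2 at 2.45 Å (bond order 0.17). At 72% of that stretch the path is not yet at its end: the energy there lies 28.9 kcal/mol above the minimum at the product end of the path. The whole step carries a -7.0 kcal/mol reaction energy in electronic energy between the minima at the two ends of the path at B3LYP-D3(BJ)/def2-SVP in the gas phase.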